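`C/[C:8](=[CH:2]/[C:4](C(F)F)=[O:1])[O:3][SiH:5](C)C`

Look at the drawing with me. Si5 carries two methyl groups and a hydrogen, and it sits on O3. O3 stands on C8, which also bears a methyl group. C8 is joined through C2 to C4, and C4 holds the carbonyl oxygen O1 and the difluoromethyl group. Here is the reaction as drawn: `C/[C:8](=[CH:2]/[C:4](C(F)F)=[O:1])[O:3][SiH:5](C)C>>C[C:8](/[CH:2]=[C:4](/C(F)F)[O:1][SiH:5](C)C)=[O:3]`.

The step drawn here, read from left to right, is a 1,5-shift of a silyl group between the two oxygens of a silyl enol ether of a 1,3-dicarbonyl compound.

What has to change? The O1-Si5 bond forms and the O3-Si5 bond breaks. In the same step, C8-O3 rises to a double bond and C4-C2 rises to a double bond, while O1-C4 and C2-C8 each drop to a single bond.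

What might you expect from these structures? The forecaster pictured silicon briefly bound to both oxygens in a five-coordinate arrangement. The forecaster reasoned that the shift would need no charge separation beyond the polarized silicon-oxygen bonds. It also reasoned that the small set of groups on silicon would make that arrangement easier to reach.

And the balance between the two ends? The forecaster argued that the fluorines would destabilize the carbonyl next to them. It judged that the acetyl unit of the product would be a more comfortable ketone. The forecaster thought that the fluorines would also make O1 a poorer donor toward silicon. The forecaster expected the product to lie below the reactant.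

So how high is the climb? What follows is electronic energy at ωB97M-V/def2-TZVP on geometries from B3LYP-D3(BJ)/def2-SVP in the gas phase wherever nothing else is named, with each barrier counted from the minimum at the reactant end of the path. The calculation finds an 8.6 kcal/mol barrier in electronic energy above the minimum at the reactant end of the path at ωB97M-V/def2-TZVP//B3LYP-D3(BJ)/def2-SVP in the gas phase. The blind forecast of 17.0 kcal/mol for the barrier in electronic energy above the minimum at the reactant end of the path at ωB97M-V/def2-TZVP//B3LYP-D3(BJ)/def2-SVP in the gas phase came out 8.4 kcal/mol too high.

Is that the only number you could quote? Keep the same structures and change the method alone. The barrier in electronic energy above the minimum at the reactant end of the path in the gas phase, always with the saddle point and the minima on both sides as optimised at B3LYP-D3(BJ)/def2-SVP, comes to 8.2 kcal/mol at B3LYP-D3(BJ)/def2-SVP, 8.0 kcal/mol at B3LYP/6-31G(d), 7.6 kcal/mol at B3LYP-D3(BJ)/6-31G(d), 10.9 kcal/mol at M06-2X/6-311+G(d,p) and 8.6 kcal/mol at ωB97M-V/def2-TZVP.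

Now take the geometry's own method as the reference. Going from B3LYP-D3(BJ)/def2-SVP to B3LYP/6-31G(d)//B3LYP-D3(BJ)/def2-SVP, in electronic energy in the gas phase, moves the barrier, counted from the minimum at the reactant end of the path, by 0.2 kcal/mol, which counts as about the same. Next, going from B3LYP-D3(BJ)/def2-SVP to B3LYP-D3(BJ)/6-31G(d)//B3LYP-D3(BJ)/def2-SVP, in electronic energy in the gas phase, moves the barrier, counted from the minimum at the reactant end of the path, by 0.6 kcal/mol, which counts as about the same. The third comparison is this one: going from B3LYP-D3(BJ)/def2-SVP to M06-2X/6-311+G(d,p)//B3LYP-D3(BJ)/def2-SVP, in electronic energy in the gas phase, raises the barrier, counted from the minimum at the reactant end of the path, by 2.7 kcal/mol.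

What does a continuum medium do? Going from the gas phase to a conductor-like polarizable continuum model of acetonitrile at B3LYP-D3(BJ)/def2-SVP, in electronic energy, moves the barrier, counted from the minimum at the reactant end of the path, by 0.7 kcal/mol, which counts as about the same, and going from the gas phase to the SMD (solvation model based on density) continuum model of acetonitrile at B3LYP-D3(BJ)/def2-SVP, in electronic energy, moves the barrier, counted from the minimum at the reactant end of the path, by 1.0 kcal/mol, which counts as about the same. Going from the gas phase to a conductor-like polarizable continuum model of toluene at B3LYP-D3(BJ)/def2-SVP, in electronic energy, moves the barrier, counted from the minimum at the reactant end of the path, by 0.3 kcal/mol, which counts as about the same, and going from the gas phase to the SMD (solvation model based on density) continuum model of toluene at B3LYP-D3(BJ)/def2-SVP, in electronic energy, moves the barrier, counted from the minimum at the reactant end of the path, by 0.3 kcal/mol, which counts as about the same.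

Where does the step lead? The calculation reaches a reaction energy of -1.2 kcal/mol in electronic energy between the minima at the two ends of the path at B3LYP-D3(BJ)/def2-SVP in the gas phase. The step ends with a reaction energy of -0.8 kcal/mol in electronic energy between the minima at the two ends of the path at ωB97M-V/def2-TZVP//B3LYP-D3(BJ)/def2-SVP in the gas phase. The blind forecast of -2.0 kcal/mol for the reaction energy in electronic energy between the minima at the two ends of the path at ωB97M-V/def2-TZVP//B3LYP-D3(BJ)/def2-SVP in the gas phase came out 1.2 kcal/mol too low, which counts as a hit.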